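Bonds to make and break in `Clc1ccc([C:7]#[N+:2][S-:9])cc1.C/[CH:1]=[CH:5]\C=O>>C[C@H:1]1[C:7](c2ccc(Cl)cc2)=[N:2][S:9][C@H:5]1C=O`: C7-C1 and S9-C5 form, and no bond breaks outright. The step drawn here, read from left to right, is a 1,3-dipolar cycloaddition of a nitrile sulfide to an alkene. The nitrile sulfide is `[S-:9][N+:2]#[C:7]c1ccc(Cl)cc1`: C7 carries a para-chlorophenyl group and is drawn triple-bonded to N2, which bears a formal plus charge, and N2 is bonded to the terminal S9, which bears a formal minus charge. The alkene is `C/[CH:1]=[CH:5]\C=O`, cis as drawn: C1 carries a methyl group and one hydrogen, C5 a formyl group and one hydrogen. C7-C1 joins the aryl-bearing end of the nitrile sulfide to the methyl-bearing carbon, and S9-C5 joins the sulfur end to the formyl-bearing carbon. C1-C5 drops to a single bond. The product is `C[C@H:1]1[C:7](c2ccc(Cl)cc2)=[N:2][S:9][C@H:5]1C=O`, a five-membered ring of C1, C7, N2, S9 and C5 with no formal charges, and C7-N2 is drawn double in it. C1 and C5 are stereocentres in the product, and the drawing has the methyl and formyl groups cis on the ring. The transition state has the s-cis shape: the formyl oxygen stands on the same side of its bond to C5 as the double bond C1-C5. No structure was relaxed in a solvent model: each such model acts on the gas-phase geometries as they are; every barrier here is an electronic energy at B3LYP-D3(BJ)/def2-SVP; barriers are heights above the separated molecules. This step's barrier is 2.9 kcal/mol in the gas phase and 4.6 kcal/mol in a conductor-like polarizable continuum model of acetonitrile, a shift of +1.7 kcal/mol with the change of medium. Across the 570 steps counted in this class, the same change of medium shifts the barrier by +2.6 kcal/mol in the median, and by +1.7 kcal/mol to +4.4 kcal/mol in eight of ten; this step is one of the counted; it lies at the lower edge of that span. For a further step that belongs to this class, add 2.6 kcal/mol to the value in the gas phase, and the result estimates that step's barrier in the conductor-like model of acetonitrile; that estimate has a margin of 1.8 kcal/mol, the farthest that the span runs from its median; the margin tells how well the one medium's barrier can stand in for the other's, nothing on the continuum model's accuracy; with 1.8 kcal/mol of margin on 2.6 kcal/mol, eight cases of ten share the sign of the shift, while its size runs from +1.7 kcal/mol to +4.4 kcal/mol. Worked through for this step, 2.9 kcal/mol plus 2.6 kcal/mol equals 5.5 kcal/mol; in the conductor-like model of acetonitrile the calculation finds 4.6 kcal/mol, so that 0.9 kcal/mol lies between the two, inside the margin; the barrier in the gas phase, left as it is, lies 1.7 kcal/mol from the value computed in the conductor-like model of acetonitrile.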